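On the whiteboard we have two small molecules: methyl isocyanate, a methyl group on the nitrogen of a cumulated nitrogen-carbon-oxygen unit, and nitrosoethane, an ethyl group on a nitroso nitrogen. The product is an amide whose nitrogen carries both the methyl and the nitroso group.

`C[N:6]=[C:7]=O.C[CH2:4][N:8]=O>>C[N:6]([C:7](=O)[CH2:4]C)[N:8]=O`

C4-C7 forms, N8-N6 forms, and C4-N8 breaks; the reacting atoms close a ring of four at the transition state. In the calculation, at the reactant end of the path the two partners lie side by side in one complex.

Atom by atom, the IAO charge, at B3LYP-D3(BJ)/def2-SVP, in e at the reactant end of the path, then at the transition state, then at the product end: C4 -0.16, -0.31, -0.28; N8 0.09, 0.18, 0.12; N6 -0.28, -0.24, -0.05; C7 0.49, 0.45, 0.44.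

C4 is the methylene carbon of the ethyl group, bonded to the nitroso nitrogen in the starting drawing and to the carbonyl carbon in the product, and among the labelled atoms C4 has become more negative by 0.15 e on the way to the transition state, more than any other. Of the whole shift in charge on the labelled atoms about half lies before the transition state.

The Wiberg bond orders (IAO basis, at B3LYP-D3(BJ)/def2-SVP) of the bonds that change, again at the reactant end of the path, the transition state and the product end: C4-C7 0.00, 0.34, 0.98; N8-N6 0.00, 0.46, 1.21; C4-N8 1.00, 0.40, 0.01; N6-C7 2.04, 1.57, 1.05.

C4-N8 is the bond that holds the ethyl group on the nitroso nitrogen, and C4-C7 is the new link from that ethyl group to the isocyanate carbon; of the bonds that form or break, C4-N8, which breaks, has come furthest at the transition state, 60% of its change in bond order, and C4-C7, which forms, least, 34%. A synchronicity of 1 would mean that the bonds that form or break (C4-C7, N8-N6 and C4-N8) have all gone through the same share of their change in bond order at the transition state; it is 0.82, and the bonds that only change their order are not counted in it.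

The methylene carbon C4 is the one carbon atom of the four-membered ring at which two of the bonds that form or break end. The Wiberg orders of an atom's own changing bonds, summed at the reactant end of the path, then at the transition state, then at the product end: C4 (C4-C7 and C4-N8): 1.00, 0.74, 0.99, with its lowest value at the transition state.

For this exchange of partners at the ethyl carbon, with the nitroso group passing onto the isocyanate nitrogen in the same step, we get from the computation a barrier of 61.5 kcal/mol in electronic energy above the separated molecules at ωB97M-V/def2-TZVP//B3LYP-D3(BJ)/def2-SVP in the gas phase.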